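`COC(=O)c1ccc([C:3]([CH2:2][O:4][CH:7]=[CH2:8])=[CH2:9])cc1`

In this step one new bond has to be made and one old bond broken: C8-C9 forms and O4-C2 breaks. O4 links C2 to a vinyl group whose end carbon is C8, and C2 is bonded to C3, which carries the benzene ring with its ester group and the methylene end C9. Then C7-O4 rises to a double bond, C2-C3 rises to a double bond, C8-C7 drops to a single bond and C3-C9 drops to a single bond. The ether `C=COCC(=C)c1ccc(C(=O)OC)cc1` ends up as the aldehyde `C=C(CCC=O)c1ccc(C(=O)OC)cc1`. At the transition state the reacting atoms form a ring of six atoms, in the shape of a boat.

For anyone planning this reaction, how high is that climb? And when somebody quotes the barrier of this one saddle point, which number do they mean? How far apart do the kinds of energy lie, and which way does each one move the figure?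

Before any figure comes the convention: unless something else is named, an energy here is an electronic energy at ωB97M-V/def2-TZVP on geometries from B3LYP-D3(BJ)/def2-SVP in the gas phase, and a barrier is counted from the reactant at its lowest located minimum. Counted that way, the starting point for this rearrangement is a barrier in electronic energy above the reactant at its lowest located minimum at ωB97M-V/def2-TZVP//B3LYP-D3(BJ)/def2-SVP in the gas phase that comes to 34.8 kcal/mol.

The next kind of energy brings a barrier in electronic energy with zero-point energy above the reactant at its lowest located minimum at ωB97M-V/def2-TZVP//B3LYP-D3(BJ)/def2-SVP in the gas phase that comes to 33.3 kcal/mol. As for the shift itself, going from electronic energy to electronic energy with zero-point energy at B3LYP-D3(BJ)/def2-SVP in the gas phase lowers the barrier, counted from the reactant at its lowest located minimum, by 1.4 kcal/mol.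

The enthalpy of activation is the difference in enthalpy between the saddle point and the reactant, the heat taken up on the way to the top at constant pressure.

For this molecule that quantity is a barrier in enthalpy above the reactant at its lowest located minimum at ωB97M-V/def2-TZVP//B3LYP-D3(BJ)/def2-SVP in the gas phase that comes to 32.9 kcal/mol. Seen as a shift, going from electronic energy to enthalpy at B3LYP-D3(BJ)/def2-SVP in the gas phase lowers the barrier, counted from the reactant at its lowest located minimum, by 1.8 kcal/mol.

Now free energy, the kind a synthetic chemist plans around. The harmonic treatment gives a barrier in free energy (harmonic, 1 atm) above the reactant at its lowest located minimum at ωB97M-V/def2-TZVP//B3LYP-D3(BJ)/def2-SVP in the gas phase that comes to 34.4 kcal/mol. Seen the same way, going from electronic energy to free energy (harmonic, 1 atm) at B3LYP-D3(BJ)/def2-SVP in the gas phase moves the barrier, counted from the reactant at its lowest located minimum, by 0.4 kcal/mol, which counts as about the same.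

The low modes can also be handled after Grimme, and the saddle point then stands at a barrier in free energy (low modes after Grimme, 1 atm) above the reactant at its lowest located minimum at ωB97M-V/def2-TZVP//B3LYP-D3(BJ)/def2-SVP in the gas phase that comes to 33.9 kcal/mol. For that treatment, going from electronic energy to free energy (low modes after Grimme, 1 atm) at B3LYP-D3(BJ)/def2-SVP in the gas phase moves the barrier, counted from the reactant at its lowest located minimum, by 0.8 kcal/mol, which counts as about the same.

Last comes the standard state. Written per concentration, the harmonic figure is a barrier in free energy (harmonic, 1 M) above the reactant at its lowest located minimum at ωB97M-V/def2-TZVP//B3LYP-D3(BJ)/def2-SVP in the gas phase that comes to 34.4 kcal/mol. With the low modes after Grimme, the same change of standard state brings a barrier in free energy (low modes after Grimme, 1 M) above the reactant at its lowest located minimum at ωB97M-V/def2-TZVP//B3LYP-D3(BJ)/def2-SVP in the gas phase that comes to 33.9 kcal/mol.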